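I start with two members and read them side by side. The methoxy member is `C/[N+:9]([CH2-:4])=[CH:6]/C.CO[CH:2]=[CH2:1]>>CO[C@@H:2]1[CH2:4][N:9](C)[C@@H:6](C)[CH2:1]1`. The methylseleno member is `C/[N+:9]([CH2-:4])=[CH:6]/C.C[Se][CH:2]=[CH2:1]>>C[Se][C@@H:2]1[CH2:4][N:9](C)[C@@H:6](C)[CH2:1]1`.

What do they share? The same partner stands on the left, `C/[N+:9]([CH2-:4])=[CH:6]/C`. I read C4 as a methylene carbon with a formal negative charge. N9 has a formal positive charge and carries a methyl group. C6 is double-bonded to N9 and carries a methyl group of its own. The alkene offers C1, a bare methylene end, and C2, the carbon that bears the group. Two bonds form: C6-C1 and C4-C2. C6-N9 drops to a single bond, and C1-C2 drops to a single bond. At the transition state, C1, C2, C4, N9 and C6 form a ring of five atoms. The drawn product of the methoxy member is `CO[C@H]1C[C@H](C)N(C)C1`, a ring of five atoms with one nitrogen in it.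

Now the other two members. The cyanomethyl member is `C/[N+:9]([CH2-:4])=[CH:6]/C.N#CC[CH:2]=[CH2:1]>>C[N:9]1[CH2:4][C@@H:2](CC#N)[CH2:1][C@@H:6]1C`, and the acetoxy member is `C/[N+:9]([CH2-:4])=[CH:6]/C.CC(=O)O[CH:2]=[CH2:1]>>CC(=O)O[C@H:2]1[CH2:4][N:9](C)[C@H:6](C)[CH2:1]1`. The left-hand partner is the same in each. All the variation sits on C2, a reacting atom, and C1 bears no group in any member. I sort the members by the atom joined to C2. Oxygen stands there in the methoxy and acetoxy members, and in the acetoxy member that oxygen carries a carbonyl carbon. Selenium stands there in the methylseleno member. Carbon stands there in the cyanomethyl member, a methylene carbon with the cyano group on it.

I have three questions. How high is each barrier? How far have the new bonds come at the transition state? Which quantity changes from member to member along with the barrier?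

Energies come next, and unless something else is named, barriers are counted from the separated molecules and given in electronic energy, in the gas phase, at ωB97M-V/def2-TZVP//B3LYP-D3(BJ)/def2-SVP. How high is each climb? In rising order of the barrier in electronic energy above the separated molecules at ωB97M-V/def2-TZVP//B3LYP-D3(BJ)/def2-SVP in the gas phase: the methylseleno member, -1.4 kcal/mol; the cyanomethyl member, -0.3 kcal/mol; the acetoxy member, 0.8 kcal/mol; the methoxy member, 5.5 kcal/mol. The spread comes to a range of 6.9 kcal/mol between the lowest and the highest value of the barrier in electronic energy above the separated molecules at ωB97M-V/def2-TZVP//B3LYP-D3(BJ)/def2-SVP in the gas phase in the series.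

I turn to the bonds and the atoms now, and the charges are IAO charges and the bond orders are of Wiberg's kind, in the IAO basis, at B3LYP-D3(BJ)/def2-SVP. Where on the path does the transition state stand? The transition state is early in all four members. Which of the two new bonds has come further? I take the methoxy member: C6-C1 has made 28% of its change in bond order at the transition state of the methoxy member, and C4-C2 has made 27% of its change in bond order. Then I take the methylseleno member: C6-C1 has made 23% of its change in bond order at the transition state of the methylseleno member, and C4-C2 has made 19% of its change in bond order. At the transition state of the methoxy member, C6-C1 and C4-C2 are about equally far along, and at the transition state of the methylseleno member, C6-C1 and C4-C2 are about equally far along. I check the remaining pair of members too: C6-C1 and C4-C2 are about equally far along at the transition state of the cyanomethyl member, and C4-C2 and C6-C1 are about equally far along at the transition state of the acetoxy member.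

I compare the two sides of each reaction next: in rising order of the reaction energy in electronic energy between the separate, relaxed molecules of the two sides at ωB97M-V/def2-TZVP//B3LYP-D3(BJ)/def2-SVP in the gas phase: the acetoxy member, -73.6 kcal/mol, and the cyanomethyl member, -73.2 kcal/mol, about the same; the methylseleno member, -70.9 kcal/mol; the methoxy member, -68.1 kcal/mol. Does the reaction energy go along with the barrier here?

Among the four members, in three of the five pairs that differ in both, the lower barrier in electronic energy above the separated molecules at ωB97M-V/def2-TZVP//B3LYP-D3(BJ)/def2-SVP in the gas phase goes with the lower reaction energy between the separate, relaxed molecules of the two sides, in the other two with the higher: the two do not go one way together; in one further pair the barrier differs though the reaction energy does not.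

Now I go to the alkene carbons, beginning at C1, the bare methylene end: in rising order of the charge on C1 at the transition state: the methoxy member, -0.37 e, and the acetoxy member, -0.35 e, about the same; the cyanomethyl member, -0.32 e, and the methylseleno member, -0.30 e, about the same. Does the charge on C1 at the transition state go along with the barrier here?

Among the four members, in every pair that differs in both, the lower barrier in electronic energy above the separated molecules at ωB97M-V/def2-TZVP//B3LYP-D3(BJ)/def2-SVP in the gas phase goes with the less negative charge on C1 at the transition state; in two further pairs the barrier differs though that charge does not.

I move to C2, the atom that bears the group: in rising order of the charge on C2 at the transition state: the methylseleno member, -0.31 e; the cyanomethyl member, -0.18 e; the acetoxy member, 0.00 e, and the methoxy member, 0.02 e, about the same. Does the charge on C2 at the transition state go along with the barrier here?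

Among the four members, in every pair that differs in both, the lower barrier in electronic energy above the separated molecules at ωB97M-V/def2-TZVP//B3LYP-D3(BJ)/def2-SVP in the gas phase goes with the more negative charge on C2 at the transition state; in one further pair the barrier differs though that charge does not.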